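The isopropyl member is `CC(C)[C@H:7]([CH:4]=[CH2:1])[N+:9](C)(C)[O-:8]>>CC(C)/[CH:7]=[CH:4]/[CH2:1][O:8][N:9](C)C`, and the ethoxycarbonyl member is `CCOC(=O)[C@@H:7]([CH:4]=[CH2:1])[N+:9](C)(C)[O-:8]>>CCOC(=O)/[CH:7]=[CH:4]/[CH2:1][O:8][N:9](C)C`. One class holds both reactions shown: taken from left to right as drawn, either one is a [2,3]-Meisenheimer rearrangement of an allylic amine oxide.

The single change between the two structures is the group on C7: an isopropyl group in the isopropyl member, an ethoxycarbonyl group in the ethoxycarbonyl member. On the left-hand side of each reaction, N9 carries a formal positive charge and two methyl groups, and it is bonded to O8, which carries a formal negative charge, and to C7. C7 also bears a hydrogen and the vinyl unit, whose double bond joins C4 and C1. On the right-hand side stands an uncharged open chain, in which the dimethylamino nitrogen N9 is bonded to O8, O8 to the methylene carbon C1, and C1 to C4. In both reactions, the bond C1-O8 is new on the right-hand side and the bond C7-N9 is gone. C4-C7 rises to a double bond, and C1-C4 drops to a single bond. On both sides the changed group sits directly on C7, an atom whose bonds change: on the left-hand side C7 is an end of the breaking bond C7-N9, and on the right-hand side an end of the double bond C4-C7. The atom bonded to C7 is the central carbon of the isopropyl group in one member and the carbonyl carbon of the ethoxycarbonyl group in the other.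

A reaction energy is, for both members, the difference between the reactant and the product, each at its lowest located minimum, left-hand side subtracted from right-hand side; two reaction energies within 1.0 kcal/mol of each other are too close to call; otherwise the more negative one is named as the lower; what is compared throughout is the electronic reaction energy in the gas phase; reactants and products keep the structures optimised at B3LYP-D3(BJ)/def2-SVP, at whichever level their energy is computed.

The reaction energies at B3LYP/def2-SVP are -22.7 kcal/mol (the isopropyl member) and -25.5 kcal/mol (the ethoxycarbonyl member): the ethoxycarbonyl member is lower in reaction energy by 2.8 kcal/mol.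

For the reaction energy at B3LYP-D3(BJ)/def2-SVP the calculation returns -17.4 kcal/mol for the isopropyl member and -20.6 kcal/mol for the ethoxycarbonyl member: the ethoxycarbonyl member is lower in reaction energy by 3.2 kcal/mol.

The difference, the ethoxycarbonyl member's reaction energy less the isopropyl member's, is itself a reaction energy: that of a formal exchange, the ethoxycarbonyl member's reaction run forwards and the isopropyl member's run backwards.

Putting B3LYP-D3(BJ)/def2-SVP in place of B3LYP/def2-SVP shifts the isopropyl member's reaction energy by +5.3 kcal/mol and the ethoxycarbonyl member's by +4.9 kcal/mol; the difference reads -2.8 kcal/mol at B3LYP/def2-SVP and -3.2 kcal/mol at B3LYP-D3(BJ)/def2-SVP and so changes by 0.4 kcal/mol.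

Within the class (128 counted pairs from 81 reactions), a pair's difference changes by a median of 0.6 kcal/mol, against 2.2 kcal/mol for a reaction energy alone, both as sizes; in eight pairs out of ten the change is 1.2 kcal/mol or less; a lower member can be named at B3LYP/def2-SVP in 86 pairs: at B3LYP-D3(BJ)/def2-SVP the same member is lower in 72, the other in none, and the call is too close in 14; the pairs counted for the class include this pair.

For one more pair from the class, estimate the difference at B3LYP-D3(BJ)/def2-SVP by the one at B3LYP/def2-SVP; eight times out of ten the two lie within 1.2 kcal/mol; the ranking is kept in 72 of 86 ranked pairs; one reaction energy alone shifts by 2.2 kcal/mol in the median, at least double the 0.6 kcal/mol of a difference; the 1.2 kcal/mol reflects how the differences scatter, not how accurate either level is.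

In this pair the difference changes by 0.4 kcal/mol, within the rule's 1.2 kcal/mol; at B3LYP/def2-SVP as at B3LYP-D3(BJ)/def2-SVP, the lower reaction energy belongs to the ethoxycarbonyl member.

How often such an estimate holds was counted on some computed cases of the class; for further cases it may hold less often.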